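Bonds to make and break in `COC[C:2]#[N+:7][CH-:6]/[CH:5]=[N:3]/C>>COC[c:2]1[n:3](C)[cH:5][cH:6][n:7]1`: C2-N3 is the new one, and the list of breaks is empty. The step drawn here, read from left to right, is a ring closure of a C-imidoyl nitrile ylide to an imidazole.

Note to self on the left side: it is one open chain with two formal charges, plus on N7 and minus on C6. C2 and N7 share a triple bond, C5 and N3 share a double bond, and the chain ends at C2 and N3. C2 bears the methoxymethyl group, and N3 bears the methyl group. The right side is one neutral molecule, the imidazole, whose five-membered ring holds C2, N3, C5, C6 and N7. Closing C2-N3 joins the two chain ends, and the atoms carrying those two groups become ring neighbours. Written with localised bonds, the ring has C2-N7 as a double bond, so that link drops from triple. C5-N3 drops to a single bond. C6-C5 rises to a double bond. The plus on N7 and the minus on C6 are both gone on the right side.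

The two reaction energies told here are taken between the reactant and the product, each at its lowest located minimum, as the product side's energy less the reactant side's; in this class one molecule becomes another; the geometries, the harmonic frequencies and the energies all come from one level, B3LYP-D3(BJ)/def2-SVP in the gas phase. This step's reaction energy: -58.5 kcal/mol in electronic energy, -55.7 kcal/mol with zero-point energy; the correction is +2.8 kcal/mol. The correction is a change in zero-point energy, the energy that every vibration keeps even at absolute zero: as many molecules leave as entered, and what changes is how stiff the vibrations are. Over 17,607 computed steps of every class in which one molecule becomes another (up to 26 non-hydrogen atoms), the corrections centre on a median of 0.0 kcal/mol, with four in five between -0.9 kcal/mol and +1.9 kcal/mol; for any such step of a class not counted here the rule by the count of molecules lets the electronic reaction energy stand as the estimate; margin 1.9 kcal/mol. +3.0 kcal/mol is the median correction of 77 counted steps of this one class; four in five of them lie from +2.7 kcal/mol to +3.3 kcal/mol; this step's own correction lies inside that range. On a further step of the class the estimate of the reaction energy with zero-point energy is its electronic reaction energy plus 3.0 kcal/mol, with a margin of 0.3 kcal/mol, and at least four in five of the counted corrections lie that near the median; a margin here is on the correction alone, not on the reaction energy's own accuracy. This step by the count of molecules: -58.5 kcal/mol unchanged, against -55.7 kcal/mol from the calculation, a gap of 2.8 kcal/mol, outside the count's margin of 1.9 kcal/mol. Worked with the class's median, -58.5 kcal/mol plus 3.0 kcal/mol comes to -55.5 kcal/mol, which lies 0.2 kcal/mol from the computed -55.7 kcal/mol, inside the class's margin of 0.3 kcal/mol; of the two the class's rule lands nearer. With the geometries unchanged, a better level, ωB97M-V/def2-TZVP, gives this step an electronic reaction energy of -65.8 kcal/mol.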